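What can be trusted before any energy is known? The drawing, and a sceptic starts there: `CS(=O)(=O)[C:2]([CH:9]=[CH2:6])=[CH2:8].O=C1OC(=O)[CH:7]=[CH:4]1>>CS(=O)(=O)[C:2]1=[CH:9][CH2:6][C@@H:4]2C(=O)OC(=O)[C@@H:7]2[CH2:8]1`. In `[CH2:6]=[CH:9][C:2](=[CH2:8])S(C)(=O)=O` a methylsulfonyl group sits on C2, one of the two inner carbons of the chain C8, C2, C9, C6, and C8 and C6 are the methylene ends of that chain. In `O=C1[CH:4]=[CH:7]C(=O)O1` C4 and C7 share a double bond inside a five-membered ring, and each of them carries a carbonyl carbon of that ring.

What has to change? C6-C4 forms and C8-C7 forms, and a new ring of six carbons closes through C2, C9, C6, C4, C7 and C8. C9-C2 rises to a double bond. C6-C9 drops to a single bond, C2-C8 drops to a single bond, and C4-C7 drops to a single bond. The step drawn here, read from left to right, is a Diels-Alder reaction.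

At the saddle point the reacting atoms form a ring of six atoms, and the shape is exo. That saddle point and the minima on both sides were optimised at B3LYP-D3(BJ)/def2-SVP, and each further level here is a single point on those geometries.

Two things remain open. How high is the barrier, and how much of any such figure belongs to the level that produced it? The setting, unless another is named: electronic energy, B3LYP-D3(BJ)/def2-SVP, the gas phase; a barrier is measured from the separated molecules.

The calculation gives a barrier of 6.1 kcal/mol above the separated molecules, in electronic energy at B3LYP-D3(BJ)/def2-SVP in the gas phase. For the two sides of the step there is a reaction energy between the separate, relaxed molecules of the two sides, in electronic energy at B3LYP-D3(BJ)/def2-SVP in the gas phase that comes to -50.8 kcal/mol.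

A sceptic now asks what becomes of these figures when the basis set alone changes. On the same geometries the calculation yields a barrier of 5.9 kcal/mol above the separated molecules, in electronic energy at B3LYP-D3(BJ)/6-31G(d)//B3LYP-D3(BJ)/def2-SVP in the gas phase. Beside it stands a reaction energy between the separate, relaxed molecules of the two sides, in electronic energy at B3LYP-D3(BJ)/6-31G(d)//B3LYP-D3(BJ)/def2-SVP in the gas phase that comes to -50.1 kcal/mol. How far apart are the two barriers? From B3LYP-D3(BJ)/def2-SVP to B3LYP-D3(BJ)/6-31G(d)//B3LYP-D3(BJ)/def2-SVP the barrier, counted from the separated molecules, moves by 0.2 kcal/mol, which counts as about the same; both barriers are in electronic energy in the gas phase.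

And what if functional and basis set change in one move? On those geometries the answer is a barrier of 7.1 kcal/mol above the separated molecules, in electronic energy at PBE0-D3(BJ)/def2-TZVP//B3LYP-D3(BJ)/def2-SVP in the gas phase. With it comes a reaction energy between the separate, relaxed molecules of the two sides, in electronic energy at PBE0-D3(BJ)/def2-TZVP//B3LYP-D3(BJ)/def2-SVP in the gas phase that comes to -54.4 kcal/mol. The same question applies to this pair of barriers: from B3LYP-D3(BJ)/def2-SVP to PBE0-D3(BJ)/def2-TZVP//B3LYP-D3(BJ)/def2-SVP the barrier, counted from the separated molecules, moves by 1.0 kcal/mol, which counts as about the same; both barriers are in electronic energy in the gas phase.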